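`[CH:1]#[N+:9][O-:8].FC(F)[C:7](C(F)(F)F)=[O:2]>>FC(F)[C@:7]1(C(F)(F)F)[O:8][N:9]=[CH:1][O:2]1`

`Br[C:1]#[N+:9][O-:8].FC(F)[C:7](C(F)(F)F)=[O:2]>>FC(F)[C@@:7]1(C(F)(F)F)[O:8][N:9]=[C:1](Br)[O:2]1`

One class holds both reactions shown: taken from left to right as drawn, either one is a 1,3-dipolar cycloaddition of a nitrile oxide to a carbonyl group.

Apart from the opposite hands drawn at C7 in the products, the single change between the two drawings is one atom: hydrogen in the hydrogen member, bromine in the bromo member. The hand drawn is arbitrary, as each reaction gives both mirror images of its product. On the left-hand side of each reaction stand two molecules. One is the nitrile oxide, with C1 triple-bonded to N9 and N9 joined to O8; N9 carries a positive formal charge and O8 a negative one. The other is a ketone, the same in both members, whose carbonyl carbon C7 bears a difluoromethyl group and a trifluoromethyl group and is double-bonded to O2. On the right-hand side of each reaction stands one molecule with no formal charges, a five-membered ring running C7, O8, N9, C1, O2 and back to C7. Two bonds are new there: C1-O2 forms and O8-C7 forms. No bond is lost outright, but C1-N9 drops to a double bond and O2-C7 drops to a single bond. The changed group stands on C1, an atom whose bonds change, on both sides: at the end carbon of the nitrile oxide on the left, and at the ring carbon between N9 and O2 on the right.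

Lower means more negative or less positive, and a lower member is named only where the two differ by more than 1.0 kcal/mol; either member's reaction energy is a difference between the separate, relaxed molecules of the two sides: right-hand side less left-hand side; the four numbers rest on the structures optimised at B3LYP-D3(BJ)/def2-SVP; what is compared throughout is the electronic reaction energy in the gas phase.

Taken at B3LYP-D3(BJ)/def2-SVP, the reaction energy is -38.3 kcal/mol in the hydrogen member's case and -41.5 kcal/mol in the bromo member's, so that the bromo member lies 3.2 kcal/mol lower.

The hydrogen member has a reaction energy of -33.8 kcal/mol at B3LYP-D3(BJ)/def2-TZVP, the bromo member one of -37.4 kcal/mol; the difference comes to 3.6 kcal/mol, and the lower value belongs to the bromo member.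

On paper, the bromo member's reaction forwards and the hydrogen member's backwards add up to an exchange, whose energy is the bromo member's reaction energy less the hydrogen member's.

The step from B3LYP-D3(BJ)/def2-SVP to B3LYP-D3(BJ)/def2-TZVP changes the reaction energy of the hydrogen member by +4.5 kcal/mol and that of the bromo member by +4.1 kcal/mol; the difference reads -3.2 kcal/mol at B3LYP-D3(BJ)/def2-SVP and -3.6 kcal/mol at B3LYP-D3(BJ)/def2-TZVP and so changes by 0.4 kcal/mol.

For 42 pairs from 42 reactions of the class, the median shift of a reaction energy is 3.7 kcal/mol in size, the median change of a difference 0.5 kcal/mol; eight in ten differences change by 0.8 kcal/mol or less; a lower member can be named at B3LYP-D3(BJ)/def2-SVP in 40 pairs: at B3LYP-D3(BJ)/def2-TZVP the same member is lower in 35, the other in none, and the call is too close in 5; that count includes this pair.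

If a further pair from the class is to be judged, the difference at B3LYP-D3(BJ)/def2-SVP serves as the estimate at B3LYP-D3(BJ)/def2-TZVP, to within 0.8 kcal/mol eight times out of ten; in 35 of the 40 ranked pairs the lower member stays the same; the 0.5 kcal/mol of a difference compares with 3.7 kcal/mol for a reaction energy on its own: at least double; the 0.8 kcal/mol reflects how the differences scatter, not how accurate either level is.

Carried over unchanged, this pair's difference would be off by 0.4 kcal/mol, within the 0.8 kcal/mol allowed; the bromo member stays the lower member, at B3LYP-D3(BJ)/def2-SVP and at B3LYP-D3(BJ)/def2-TZVP.

How often such an estimate holds was counted on some computed cases of the class; for further cases it may hold less often.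

B3LYP-D3(BJ)/def2-TZVP puts the reaction energies too high: on the same geometries ωB97M-V/def2-TZVP gives -44.8 kcal/mol for the hydrogen member and -49.5 kcal/mol for the bromo member.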